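What could the forecaster see? A drawing, the bonds that change, the level, the medium and the question. The drawing is `COC[NH2+:3][BH3-:5].c1cc(C[CH:9]=[O:7])co1>>COC[NH:3][BH2:5].c1cc(C[CH2:9][OH:7])co1`. Hidden from it was every number of the calculation.

The step drawn here, read from left to right, is a transfer of two hydrogens from an amine borane to a carbonyl group.

Partner A is `[BH3-:5][NH2+:3]COC`, which bears H5, H3, N3 and B5, and partner B is `[O:7]=[CH:9]Cc1ccoc1`, which bears O7 and C9.

What does the drawing itself settle? In partner A, N3 carries H3 and a methoxymethyl group, and it is bonded to B5, which carries H5. In partner B, C9 is double-bonded to O7, and a methylene group links C9 to a furan ring. Two bonds form, H3-O7 and H5-C9, and two break, H3-N3 and B5-H5.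

The rest had to be reasoned. The forecaster pictured H5 moving as a hydride to C9 and H3 moving as a proton to O7, both in one cyclic arrangement. It reasoned that this arrangement should avoid charged intermediates. It thought the oxygen of the methoxymethyl group would make H3-N3 more acidic, and that B5-H5 would be a less willing hydride source. The forecaster judged C9 a good and accessible hydride acceptor. The furan ring was thought to be insulated by the methylene group. These effects were expected to balance into one figure for the barrier above the complex. On the geometry, the forecaster reasoned that the hydride should lead and that the proton should lag. H3-N3 should be only slightly lengthened. H3-O7 should still be long at the transition state. The forecaster concluded that a hydride part of the way over, a proton hardly moved and a strongly exergonic step would put the transition state on the early side.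

What must be fixed before any height can be read? The scale: here the level is ωB97M-V/def2-TZVP//B3LYP-D3(BJ)/def2-SVP in the gas phase, energies are told in free energy (harmonic, 1 M) and a barrier is measured from the complex of the two partners, save where something else is named. How much does the height depend on the method? On the geometries optimised at B3LYP-D3(BJ)/def2-SVP, the saddle point's and those of the minima on both sides, the barrier in free energy (harmonic, 1 M) above the complex of the two partners in the gas phase comes to 10.0 kcal/mol at B3LYP-D3(BJ)/def2-SVP, 14.8 kcal/mol at M06-2X/6-31G(d), 7.1 kcal/mol at PBE0-D3(BJ)/def2-SVP, 13.8 kcal/mol at ωB97X-D/6-311+G(d,p) and 15.0 kcal/mol at ωB97M-V/def2-TZVP. The blind forecast of 22.0 kcal/mol for the barrier in free energy (harmonic, 1 M) above the complex of the two partners at ωB97M-V/def2-TZVP//B3LYP-D3(BJ)/def2-SVP in the gas phase came out 7.0 kcal/mol too high.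

And the step as a whole? The calculation gives a reaction energy of -19.6 kcal/mol between the minima at the two ends of the path, in free energy (harmonic, 1 M) at ωB97M-V/def2-TZVP//B3LYP-D3(BJ)/def2-SVP in the gas phase.

What do the partners pay to reach the saddle point? The electronic distortion energy of partner B at B3LYP-D3(BJ)/def2-SVP in the gas phase, 16.2 kcal/mol, is smaller than that of partner A, 20.2 kcal/mol. Against that stands an electronic interaction energy of -40.2 kcal/mol between the two distorted partners at the transition state at B3LYP-D3(BJ)/def2-SVP in the gas phase.

Is this stationary point a genuine saddle? The optimised structure has a single imaginary frequency of 604i cm-1, and along the path the bonds change in one stage.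

Now the bonds. Charges are IAO charges and bond orders are Wiberg bond orders in the IAO basis, at B3LYP-D3(BJ)/def2-SVP.

How far has N3 let go of H3? The reference is an H3-N3 distance of 1.03 Å at the reactant end of the path, and next to it stands an H3-N3 distance of 1.13 Å at the transition state. The forecast of 1.08 Å for H3-N3 came out 0.05 Å too short, which counts as a hit.

And how close has O7 come to H3? On the oxygen side the reference is an H3-O7 distance of 0.98 Å at the product end of the path, and next to it stands an H3-O7 distance of 1.39 Å at the transition state. The forecast of 1.75 Å for H3-O7 came out 0.36 Å too long.

For H5 the calculation has a B5-H5 distance of 1.38 Å and an H5-C9 distance of 1.36 Å.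

Has charge crossed between the partners? Partner A has given up 0.29 e of charge at the transition state, and partner B has taken up 0.29 e of charge at the transition state.

Where, then, does the saddle point stand between the two ends? Each bond has to be asked in turn. B5-H5 has made 49% of its change in bond order at the transition state, and H5-C9 has made 47% of its change in bond order. H3-O7 has made 34% of its change in bond order, and H3-N3 has made 29% of its change in bond order. The four forming and breaking bonds have made 40% of their change in bond order on average, with a synchronicity of 0.86 at the transition state. The blind forecast that the transition state would be early does not hold: the transition state is central.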